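Question: how does the computed barrier of the cycloaddition of `CO[C:5]1=[CH:9][CH:3]=[CH:7]C1` with `[CH2:1]=[CH:2]C#N` depend on the level at which the energy is evaluated?

Answer. The bonds come before any energy. C5-C1 forms and C7-C2 forms, and these are the two new bonds of the product `CO[C@@:5]12[CH:9]=[CH:3][C@@H:7](C1)[C@@H:2](C#N)[CH2:1]2`. In the ring compound, C5-C9 drops to a single bond and C3-C7 drops to a single bond, while C9-C3 rises to a double bond. In the nitrile, C1-C2 drops to a single bond. C5 carries the methoxy group and C2 carries the cyano group. With labels, the whole step is `CO[C:5]1=[CH:9][CH:3]=[CH:7]C1.N#C[CH:2]=[CH2:1]>>CO[C@:5]12C[C@H:7]([CH:3]=[CH:9]1)[C@@H:2](C#N)[CH2:1]2`. At the saddle point the reacting atoms form a ring of six atoms, and the approach is exo.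

The saddle point and the minima on both sides were optimised at B3LYP-D3(BJ)/def2-SVP in the gas phase. Each of the remaining levels enters as a single point on those optimised structures. Two things are open. What does leaving the geometry's own level do to the barrier? How high is the barrier at each level? One convention is needed beforehand: barriers are counted from the separated molecules; unless something else is named they are given in electronic energy, in the gas phase, at B3LYP-D3(BJ)/def2-SVP.

The shifts are taken with the small basis set ahead of the two levels with the triple-zeta basis set. For the level that keeps the small basis set, in electronic energy in the gas phase, the change from B3LYP-D3(BJ)/def2-SVP to PBE0-D3(BJ)/def2-SVP//B3LYP-D3(BJ)/def2-SVP lowers the barrier, counted from the separated molecules, by 3.1 kcal/mol. Next, in electronic energy in the gas phase, the change from B3LYP-D3(BJ)/def2-SVP to M06-2X/def2-TZVP//B3LYP-D3(BJ)/def2-SVP raises the barrier, counted from the separated molecules, by 4.3 kcal/mol. For the remaining level, in electronic energy in the gas phase, the change from B3LYP-D3(BJ)/def2-SVP to ωB97M-V/def2-TZVP//B3LYP-D3(BJ)/def2-SVP raises the barrier, counted from the separated molecules, by 4.8 kcal/mol.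

Now the barriers themselves, in the same sequence. The geometry's own level yields a barrier in electronic energy above the separated molecules at B3LYP-D3(BJ)/def2-SVP in the gas phase that comes to 10.3 kcal/mol. The single point with the same basis set has a barrier in electronic energy above the separated molecules at PBE0-D3(BJ)/def2-SVP//B3LYP-D3(BJ)/def2-SVP in the gas phase that comes to 7.2 kcal/mol. The next single point comes out with a barrier in electronic energy above the separated molecules at M06-2X/def2-TZVP//B3LYP-D3(BJ)/def2-SVP in the gas phase that comes to 14.6 kcal/mol. The calculation closes the series with a barrier in electronic energy above the separated molecules at ωB97M-V/def2-TZVP//B3LYP-D3(BJ)/def2-SVP in the gas phase that comes to 15.1 kcal/mol.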